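What the forecaster could see: the two structures, the bonds that change, the level, the medium and the question asked. What it could not see: any number from the calculation, whether a length, a bond order or an energy. So I start where it started, with the drawing.

`CO[B:3](OC)[CH2:4]/[CH:9]=[CH:7]/OC(C)C>>CO[B:3](OC)[C@@H:7](OC(C)C)[CH:9]=[CH2:4]`

As drawn, from left to right, this step is a 1,3-borotropic shift of an allylboron compound.

Reading the left side: B3 carries two methoxy groups and one carbon, the methylene C4. C4 is joined to C9, and C9 is double-bonded to C7, drawn trans, with the isopropoxy group on C7. Reading the right side: B3 still carries both methoxy groups, but its carbon is now C7, which keeps the isopropoxy group and becomes a stereocentre as drawn. C4 is now a terminal methylene. So B3-C7 forms and B3-C4 breaks. C4-C9 rises to a double bond, and C9-C7 drops to a single bond.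

Now the forecaster's line of thought. It pictured boron bridging both terminal carbons of the three-carbon unit. The forecaster reasoned that the two methoxy groups would donate strongly into the empty orbital on boron. It concluded that this donation would make boron a poor acceptor. The forecaster argued that the shift needs that vacant orbital to bind the far terminus. That should push the barrier above the one for a boron carrying only alkyl groups. For the geometry, both bridging distances should exceed a normal boron-carbon single bond. The breaking bond B3-C4 should be the shorter of the two, because the alkoxy-bearing terminus was expected to be more hindered and more substituted. The forecaster judged that the transition state would be central.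

Now the calculation. It locates a transition state with a single imaginary frequency of 535i cm-1. Of the stretching of the two forming and breaking bonds in the imaginary mode, B3-C4 makes up 63%. Along the path the bonds change in one stage.

Take the breaking bond. The computed path has B3-C4 measuring 1.59 Å at the reactant end of the path and B3-C4 measuring 1.93 Å at the transition state. The forecast of 2.10 Å for B3-C4 came out 0.17 Å too long.

Now the forming bond. Here the optimised structures give B3-C7 measuring 1.60 Å at the product end of the path and B3-C7 measuring 1.84 Å at the transition state. The forecast of 2.25 Å for B3-C7 came out 0.41 Å too long. The guess that B3-C4 would be the shorter of the two at the transition state did not hold: B3-C7 is the shorter.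

How far have the bonds come? For that question, by bond order is meant the Wiberg bond order in the IAO basis, by charge the IAO charge, at B3LYP-D3(BJ)/def2-SVP. The two bonds to boron show a bond order of 0.50 for B3-C7 at the transition state and a bond order of 0.48 for B3-C4. Along the carbon chain the values are a bond order of 1.29 for C4-C9 and a bond order of 1.23 for C9-C7. In terms of progress, B3-C7 has made 54% of its change in bond order. Likewise, B3-C4 has made 49% of its change in bond order. The two forming and breaking bonds have made 52% of their change in bond order on average. B3-C7 and B3-C4 are about equally far along at the transition state. On the position of the saddle along the path, the blind forecast that the transition state would be central holds: the transition state is central.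

Charges next, each atom at both points. The boron atom has 0.50 e on B3 at the reactant end of the path and 0.46 e on B3 at the transition state. The carbon it leaves has -0.42 e on C4 at the reactant end of the path and -0.38 e on C4 at the transition state. The carbon it reaches has 0.04 e on C7 at the reactant end of the path and 0.00 e on C7 at the transition state.

Last come the energies, which I kept for the end of these notes. The setting, unless another is named: enthalpy, B3LYP-D3(BJ)/def2-TZVP//B3LYP-D3(BJ)/def2-SVP, the gas phase, with a barrier measured from the reactant at its lowest located minimum. Between the two ends of the step, the calculation has a reaction energy that comes to 7.0 kcal/mol in enthalpy between the reactant and the product, each at its lowest located minimum at B3LYP-D3(BJ)/def2-TZVP//B3LYP-D3(BJ)/def2-SVP in the gas phase.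

How high is the climb, and does a continuum medium touch it? Two checks go here. The barrier, counted from the reactant at its lowest located minimum, moves by 0.2 kcal/mol on the way from the gas phase into the SMD (solvation model based on density) continuum model of acetonitrile, at B3LYP-D3(BJ)/def2-SVP, in electronic energy: the two values count as about the same. The barrier, counted from the reactant at its lowest located minimum, moves by 0.2 kcal/mol on the way from the gas phase into the SMD (solvation model based on density) continuum model of toluene, at B3LYP-D3(BJ)/def2-SVP, in electronic energy: the two values count as about the same.

Then the height itself, across the functionals and basis sets tried. One set of structures, the saddle point and the minima on both sides as optimised at B3LYP-D3(BJ)/def2-SVP, gives a barrier in enthalpy above the reactant at its lowest located minimum in the gas phase of 41.3 kcal/mol at B3LYP-D3(BJ)/def2-SVP, 45.2 kcal/mol at B3LYP/6-31G(d), 38.0 kcal/mol at M06-2X/6-31G(d), 41.7 kcal/mol at ωB97X-D/6-311+G(d,p) and 44.3 kcal/mol at B3LYP-D3(BJ)/def2-TZVP. The blind forecast of 32.0 kcal/mol for the barrier in enthalpy above the reactant at its lowest located minimum at B3LYP-D3(BJ)/def2-TZVP//B3LYP-D3(BJ)/def2-SVP in the gas phase came out 12.3 kcal/mol too low.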